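`N#C[C:8]#[N+:6][O-:3].O=C[C:9](Br)=[CH2:5]`

Student: If a paper quotes a barrier for this cycloaddition, how far does that number depend on the level it was obtained at?

Tutor: Begin with the ring in which the bonds change. At the saddle point the reacting atoms O3, N6, C8, C9 and C5 form a ring of five atoms, with the aldehyde carbonyl group s-cis to the reacting C9-C5 double bond. One molecule, `N#C[C:8]#[N+:6][O-:3]`, brings O3, N6 and C8; a cyano group stands on C8, and as drawn N6 carries a positive and O3 a negative formal charge. The other molecule, `O=C[C:9](Br)=[CH2:5]`, brings C9 and C5; C9 bears the bromine and the aldehyde group, and C5 is a methylene end. Two bonds form: C8-C9 forms between the two carbon atoms, and O3-C5 forms between the oxygen and the methylene end. Within the two molecules, C8-N6 drops to a double bond and C9-C5 drops to a single bond. What results is `N#C[C:8]1=[N:6][O:3][CH2:5][C@@:9]1(Br)C=O`, in which C9 has become a stereocentre.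

The saddle point and the minima on both sides were optimised at B3LYP-D3(BJ)/def2-SVP; each other level is a single point on those structures. How high is the barrier at the geometry's own level, and what do the other two levels make of it?

A convention comes before any energy: unless something else is named, an energy here is an electronic energy at B3LYP-D3(BJ)/def2-SVP in the gas phase, and a barrier is counted from the separated molecules. For the climb to the saddle point the calculation finds an 11.9 kcal/mol barrier in electronic energy above the separated molecules at B3LYP-D3(BJ)/def2-SVP in the gas phase. The product side comes out with a reaction energy of -37.8 kcal/mol in electronic energy between the separate, relaxed molecules of the two sides at B3LYP-D3(BJ)/def2-SVP in the gas phase.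

Take next the level whose name shares its opening letters with the geometry's own. Here the result is a 17.5 kcal/mol barrier in electronic energy above the separated molecules at B3LYP/6-31G(d)//B3LYP-D3(BJ)/def2-SVP in the gas phase. As for the shift, in electronic energy in the gas phase, the change from B3LYP-D3(BJ)/def2-SVP to B3LYP/6-31G(d)//B3LYP-D3(BJ)/def2-SVP raises the barrier, counted from the separated molecules, by 5.6 kcal/mol. The same level yields a reaction energy of -34.6 kcal/mol in electronic energy between the separate, relaxed molecules of the two sides at B3LYP/6-31G(d)//B3LYP-D3(BJ)/def2-SVP in the gas phase.

Then comes the third level. It has a 12.1 kcal/mol barrier in electronic energy above the separated molecules at PBE0-D3(BJ)/def2-SVP//B3LYP-D3(BJ)/def2-SVP in the gas phase, beside a reaction energy of -44.2 kcal/mol in electronic energy between the separate, relaxed molecules of the two sides at PBE0-D3(BJ)/def2-SVP//B3LYP-D3(BJ)/def2-SVP in the gas phase. Set against the geometry's own level, in electronic energy in the gas phase, the change from B3LYP-D3(BJ)/def2-SVP to PBE0-D3(BJ)/def2-SVP//B3LYP-D3(BJ)/def2-SVP moves the barrier, counted from the separated molecules, by 0.3 kcal/mol, which counts as about the same.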